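Bonds to make and break in `COc1cccc([C:2](=O)[O:7]/[CH:9]=[CH:1]\[CH:6]=[N:4]\C)c1>>COc1cccc([C:2](=O)[N:4](C)/[CH:6]=[CH:1]\[CH:9]=[O:7])c1`: N4-C2 forms, O7-C2 breaks. The step drawn here, read from left to right, is a 1,5-shift of an acyl group from oxygen to nitrogen.

Start with the reactant, `C/[N:4]=[CH:6]/[CH:1]=[CH:9]\[O:7][C:2](=O)c1cccc(OC)c1`. C2 is the carbonyl carbon of an ester: it carries a doubly bonded oxygen, a benzene ring and O7. That ring has a methoxy group meta to C2. O7 is the single-bonded ester oxygen, and its other neighbour is C9. From O7 the chain runs through C9, C1 and C6 to N4, five atoms in all. C9 and C1 are joined by a double bond, C1 and C6 by a single bond, C6 and N4 by a double bond, so O7 sits on an alkene carbon and N4 is an imine nitrogen. C9, C1 and C6 each carry one hydrogen. N4 carries a methyl group and no hydrogen. O7 and C6 are drawn cis across the double bond between C9 and C1. C2 is attached to one end of the five-atom chain, and N4 is the other end. Nothing in the drawing carries a formal charge.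

Four other bonds change along the chain. C6-C1 rises to a double bond. C9-O7 rises to a double bond. N4-C6 drops to a single bond. C1-C9 drops to a single bond. The oxygen doubly bonded to C2, the benzene ring, the methoxy group and the methyl group on N4 are bystanders: none of their bonds changes.

New in the product, `COc1cccc([C:2](=O)[N:4](C)/[CH:6]=[CH:1]\[CH:9]=[O:7])c1`, are an amide and an aldehyde: N4 now bears C2, C6 and the methyl group, and C9 now bears a doubly bonded O7 and its hydrogen. The alkene now lies between C6 and C1, with N4 and C9 drawn cis across it.

B3LYP-D3(BJ)/def2-SVP for energies, geometries and harmonic frequencies alike, an ideal gas at 298.15 K and 1 atm; in this class one molecule passes through the saddle point, and barriers count from the reactant at its lowest located minimum. The Gibbs free energy of activation is the electronic barrier plus the changes in zero-point energy and thermal enthalpy, plus the entropy term, which is minus the temperature times the change in entropy. In electronic energy 12.9 kcal/mol, in free energy 13.7 kcal/mol: this reaction's correction comes to +0.8 kcal/mol. One molecule keeps its translation and nearly all its rotation: the entropy term alone comes to +1.9 kcal/mol. 96 reactions counted for the class: a median correction of +2.0 kcal/mol, four in five between +1.2 kcal/mol and +2.5 kcal/mol; here it lies under that range. Among these reactions a correction of +2.0 kcal/mol brought the electronic barrier to the one in free energy, within a margin of 0.8 kcal/mol, in at least four cases in five. Here: 14.9 kcal/mol by the sum, 13.7 kcal/mol by the calculation: 1.2 kcal/mol apart, outside the margin.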